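`CC(O)([C:9](O)=[O:2])[CH2:7][NH2:5]>>[H]/[N:5]=[CH:7]/C(C)(O)[CH:9](O)[OH:2]` shows a carboxylic acid whose neighbouring carbon carries a methyl group, a hydroxyl group and an aminomethyl arm. As drawn, two bonds form, C9-H7 and O2-H5, and two bonds break, C7-H7 and N5-H5. The amine end becomes an imine and the acid carbonyl becomes a carbon bearing two hydroxyl groups and a hydrogen. The reacting atoms close a ring of six at the transition state.

Bond by bond, the Wiberg order (IAO basis, at B3LYP-D3(BJ)/def2-SVP) at the reactant end of the path, then at the transition state, then at the product end: C9-H7 0.00, 0.56, 0.91; O2-H5 0.02, 0.18, 0.78; C7-H7 0.93, 0.25, 0.00; N5-H5 0.90, 0.71, 0.09; C7-N5 1.04, 1.52, 1.97; C9-O2 1.77, 1.34, 1.01.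

C7-H7 is a bond of the methylene group next to nitrogen, and O2-H5 joins the former carbonyl oxygen to the hydrogen that starts on the amine; in the calculation, at the transition state C7-H7, which breaks, has gone through 73% of its change in bond order, the most among the bonds that form or break, and O2-H5, which forms, through 21%, the least. The synchronicity at the transition state is 0.66: it is counted only over the bonds that form or break (C9-H7, O2-H5, C7-H7 and N5-H5), not over those that only change their order, and 1 would mean that all of them have gone through the same share of their change in bond order.

Again reactant end, transition state, product end of the path: the named atoms' IAO charges, at B3LYP-D3(BJ)/def2-SVP, in e: H7 0.10, -0.04, 0.08; C7 -0.13, 0.08, 0.06; N5 -0.56, -0.39, -0.41; H5 0.25, 0.29, 0.34; O2 -0.45, -0.59, -0.54; C9 0.51, 0.39, 0.31.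

H7 is the hydrogen drawn on the methylene carbon in the reactant and on the acid carbon in the product; at the transition state H7 is more negative than at the reactant end of the path, by 0.14 e, and than at the product end, by 0.12 e. C7 is the methylene carbon itself, sitting between the amine nitrogen and the carbon that bears the methyl and hydroxyl groups; among the named atoms C7 has become more positive by 0.21 e on the way to the transition state, more than any other.

Reactant end of the path, transition state, product end: in that order, the sum of the Wiberg orders of the changing bonds that end at one atom: H7 (C9-H7 and C7-H7): 0.93, 0.81, 0.91, the transition state's the lowest of the three; C7 (C7-H7 and C7-N5): 1.97, 1.77, 1.97, the transition state's the lowest of the three. Of every 100 named atoms, in the steps computed for this set as this one was, that have two or more changing bonds and are more negative at the transition state than at either end of the path, the sum of these bonds' orders is lowest at the transition state, by 0.10 or more against both ends, in 95, neither lowest nor highest by that much in 5, and highest in 0; H7 is one of the 95 with the lowest sum at the transition state.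

For this double hydrogen shift from the aminomethyl arm to the acid group the calculation gives a barrier of 74.8 kcal/mol in electronic energy above the minimum at the reactant end of the path at ωB97M-V/def2-TZVP//B3LYP-D3(BJ)/def2-SVP in the gas phase.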